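`C[OH:9].[H]/[N:5]=[CH:1]\[N:7]=[N:2]\[H]`

Bonds to make: N2-H9 and N5-O9. Bond to break: O9-H9. In `C[OH:9]` H9 is bonded to O9, and O9 carries the methyl group. In `[H]/[N:5]=[CH:1]\[N:7]=[N:2]\[H]` the heavy-atom chain runs N5, C1, N7, N2, with a double bond at each end and a single bond, C1-N7, in the middle; N5, C1 and N2 each carry one hydrogen. So H9 has to go from O9 over to N2 at one end of the chain, and O9 has to attach to N5 at the other end. The bonding in the chain changes as well: N5-C1 drops to a single bond, N2-N7 drops to a single bond, and C1-N7 rises to a double bond. What comes out is `C[O:9][NH:5]/[CH:1]=[N:7]\[NH2:2]`, with a methoxy group on N5 and two hydrogens on N2.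

At the saddle point the reacting atoms O9, H9, N2, N7, C1 and N5 form a ring of six atoms. That saddle point and the minima on both sides were optimised at B3LYP-D3(BJ)/def2-SVP in gas phase; every other level here is a single point on those geometries. Questions for this one saddle point: which way does the barrier shift at each other level, and by how much? And what is the barrier at each level?

For these notes, barriers are counted from the separated molecules; unless something else is named they are given in electronic energy, in the gas phase, at B3LYP-D3(BJ)/def2-SVP. Within the same basis set, going from B3LYP-D3(BJ)/def2-SVP to B3LYP/def2-SVP//B3LYP-D3(BJ)/def2-SVP, in electronic energy in the gas phase, raises the barrier, counted from the separated molecules, by 4.6 kcal/mol. With another functional and another basis set in one move, going from B3LYP-D3(BJ)/def2-SVP to ωB97M-V/def2-TZVP//B3LYP-D3(BJ)/def2-SVP, in electronic energy in the gas phase, raises the barrier, counted from the separated molecules, by 15.7 kcal/mol.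

As for the barriers themselves, the barrier in electronic energy above the separated molecules in the gas phase, always with the saddle point and the minima on both sides as optimised at B3LYP-D3(BJ)/def2-SVP, comes to 28.2 kcal/mol at B3LYP-D3(BJ)/def2-SVP, 32.8 kcal/mol at B3LYP/def2-SVP and 43.9 kcal/mol at ωB97M-V/def2-TZVP.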